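`COc1cccc([C@@H:1]2[CH:5]=[CH:3][CH2:8]2)c1>>COc1cccc(/[CH:1]=[CH:5]/[CH:3]=[CH2:8])c1`

`c1ccc(C[C@H:1]2[CH:5]=[CH:3][CH2:8]2)cc1>>c1ccc(C/[CH:1]=[CH:5]/[CH:3]=[CH2:8])cc1`

Read from left to right, both reactions drawn here are of one class: each is an electrocyclic ring opening of a cyclobutene.

The single change between the two structures is the group on C1. The 3-methoxyphenyl member has a benzene ring bonded directly to C1, with a methoxy group on the ring carbon meta to that bond. The benzyl member has a methylene carbon bonded to C1, and that carbon carries an unsubstituted phenyl ring. Apart from this group, the two reactants are drawn alike. Each contains a cyclobutene, a four-membered carbon ring with one double bond. Around the ring, the atoms run C1, C5, C3 and C8, with C5-C3 as the double bond and C8 as a methylene carbon bonded back to C1. In both reactions C1-C8 breaks. C1-C5 rises to a double bond, C3-C8 rises to a double bond, and C5-C3 drops to a single bond. C1 loses a ring bond in this change, so the varied group stands directly on a reacting atom. No bond inside either group changes as drawn. Each product is an open-chain conjugated diene with its carbons in the order C1, C5, C3, C8, where C8 is a terminal methylene and C1 bears the group.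

One set of geometries, from B3LYP-D3(BJ)/def2-SVP, serves both kinds of energy, and the harmonic frequencies come from there too; the barriers are given at B3LYP-D3(BJ)/def2-SVP, in the gas phase, all of them; the zero of both barriers is the reactant at its lowest located minimum; two barriers that lie 1.0 kcal/mol or less apart count as too close to call; the free energies are for 298.15 K, each molecule taken as an ideal gas at 1 atm.

In electronic energy the calculation gives 27.3 kcal/mol for the 3-methoxyphenyl member and 33.4 kcal/mol for the benzyl member, a gap of 6.1 kcal/mol with the 3-methoxyphenyl member as the lower.

The 3-methoxyphenyl member comes to a barrier of 25.8 kcal/mol in free energy, the benzyl member to one of 31.1 kcal/mol: the two lie 5.3 kcal/mol apart, and the 3-methoxyphenyl member has the lower barrier.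

Between electronic energy and free energy the two barriers move by -1.5 kcal/mol (the 3-methoxyphenyl member) and -2.3 kcal/mol (the benzyl member): the gap (the benzyl member's barrier less the 3-methoxyphenyl member's) goes from +6.1 kcal/mol to +5.3 kcal/mol and so moves by 0.8 kcal/mol.

With 177 pairs of 120 reactions of this class counted, by size, the median move is 1.7 kcal/mol for a barrier and 0.4 kcal/mol for a gap, and eight gaps of ten move by 0.7 kcal/mol or less; of the 110 pairs whose gap is called in electronic energy, the order in free energy is the same in 100, the reverse in none and too close to call in 10; this pair is among those counted.

Where a further pair of the class comes in, the gap in electronic energy carries over to free energy as it is, within 0.7 kcal/mol in eight cases of ten; against a gap's 0.4 kcal/mol, a barrier's own median move is 1.7 kcal/mol: twice as much or more; these numbers are on the change of the kind of energy alone, not on how true the harmonic treatment is.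

With 0.8 kcal/mol, the move of this pair's gap lies beyond the allowance of 0.7 kcal/mol; the order of the two holds, with the 3-methoxyphenyl member the lower in electronic energy as in free energy.

How often such an estimate holds was counted on some computed cases of the class; for further cases it may hold less often.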